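`C[CH:4]=[C:1]=[C:6](C)[CH:9]=[CH2:8]`

Six atoms make up the ring in which the bonds change at the saddle point: H8, C8, C9, C6, C1 and C4. The reactant `C[CH:4]=[C:1]=[C:6](C)[CH:9]=[CH2:8]` carries a vinyl group, C9 and C8, on the allene carbon C6, and the other terminus of the allene is C4, joined to C6 through the central carbon C1. The hydrogen H8 stands on the vinyl terminus C8. In the step written as `C[CH:4]=[C:1]=[C:6](C)[CH:9]=[CH2:8]>>C[CH2:4][C:1]#[C:6]C.[CH:8]#[CH:9]`, the bond C4-H8 forms, while C8-H8 breaks and C6-C9 breaks. The vinyl fragment leaves as `[CH:8]#[CH:9]`, in which C9-C8 is drawn as a triple bond. What remains is `C[C:6]#[C:1][CH2:4]C`, where C6-C1 is drawn as a triple bond and C4-C1 drops to a single bond.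

The saddle point and the minima on both sides of it were optimised at B3LYP-D3(BJ)/def2-SVP in the gas phase; the other two levels considered are single points on those geometries. Two questions are open for this case. How high is the barrier for expelling the two-carbon fragment? And by how much does the number differ when it is evaluated at another level?

As to conventions, barriers are counted from the minimum at the reactant end of the path; unless something else is named they are given in electronic energy, in the gas phase, at B3LYP-D3(BJ)/def2-SVP.

The shifts are taken up ahead of the absolute values, beginning with the level that keeps the basis set of the optimisation. In electronic energy in the gas phase, the change from B3LYP-D3(BJ)/def2-SVP to B3LYP/def2-SVP//B3LYP-D3(BJ)/def2-SVP moves the barrier, counted from the minimum at the reactant end of the path, by 0.9 kcal/mol, which counts as about the same. For the remaining level, in electronic energy in the gas phase, the change from B3LYP-D3(BJ)/def2-SVP to M06-2X/def2-TZVP//B3LYP-D3(BJ)/def2-SVP moves the barrier, counted from the minimum at the reactant end of the path, by 1.0 kcal/mol, which counts as about the same.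

The barriers themselves are then given in the same order of levels: on the geometries optimised at B3LYP-D3(BJ)/def2-SVP, the saddle point's and those of the minima on both sides, the barrier in electronic energy above the minimum at the reactant end of the path in the gas phase comes to 73.9 kcal/mol at B3LYP-D3(BJ)/def2-SVP, 74.9 kcal/mol at B3LYP/def2-SVP and 72.9 kcal/mol at M06-2X/def2-TZVP.

The reaction energy of the fragmentation is treated separately, again level by level. At the geometry's own level the computed value is a reaction energy in electronic energy between the minima at the two ends of the path at B3LYP-D3(BJ)/def2-SVP in the gas phase that comes to 44.3 kcal/mol. The first of the single-point evaluations yields a reaction energy in electronic energy between the minima at the two ends of the path at B3LYP/def2-SVP//B3LYP-D3(BJ)/def2-SVP in the gas phase that comes to 42.4 kcal/mol. The second single-point evaluation yields a reaction energy in electronic energy between the minima at the two ends of the path at M06-2X/def2-TZVP//B3LYP-D3(BJ)/def2-SVP in the gas phase that comes to 36.6 kcal/mol.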